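`Fc1ccccc1[C:7]#[N+:3][S-:5].C/[CH:1]=[CH:8]\C=O>>C[C@@H:1]1[C:7](c2ccccc2F)=[N:3][S:5][C@@H:8]1C=O`

`COC(=O)C[C:7]#[N+:3][S-:5].C/[CH:1]=[CH:8]\C=O>>COC(=O)C[C:7]1=[N:3][S:5][C@@H:8](C=O)[C@H:1]1C`

The pair shown is made of two reactions of a single class: from left to right as drawn, a 1,3-dipolar cycloaddition of a nitrile sulfide to an alkene each time.

A single group separates the two reactions: C7 bears a 2-fluorophenyl group in the 2-fluorophenyl member and a (methoxycarbonyl)methyl group in the (methoxycarbonyl)methyl member. On the left-hand side of each reaction stand two molecules: a nitrile sulfide, with the chain C7, N3, S5, and an alkene, with a methyl group on C1 and an aldehyde group on C8. The alkene is the same in both members. On the right-hand side stands one molecule, and it holds a five-membered ring. That ring runs through C7, N3, S5, C8 and C1. In both members the right-hand side has two bonds that the left-hand side lacks: C7-C1 and S5-C8. The triple bond C7-N3 of the left-hand side appears as a double bond on the right-hand side, and C1-C8 drops to a single bond. The formal charges drawn on N3 and S5 are gone, and C1 and C8 are stereocentres on the right-hand side. The changed group stands directly on C7 on each side, an atom whose bonds change. In the 2-fluorophenyl member a carbon of the phenyl ring is bound to C7, and the fluorine stands on the neighbouring ring carbon. In the (methoxycarbonyl)methyl member a methylene carbon is bound to C7, and the ester group stands on that methylene carbon.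

Either member's reaction energy is a difference between the separate, relaxed molecules of the two sides: right-hand side less left-hand side; the four reaction energies are electronic energies, computed for the gas phase; two reaction energies within 1.0 kcal/mol of each other are too close to call; otherwise the more negative one is named as the lower; the same structures, those optimised at B3LYP-D3(BJ)/def2-SVP, are used at both levels.

The 2-fluorophenyl member's reaction energy at M06-2X/def2-TZVP amounts to -43.2 kcal/mol, the (methoxycarbonyl)methyl member's to -47.3 kcal/mol: the (methoxycarbonyl)methyl member is lower in reaction energy by 4.1 kcal/mol.

At ωB97M-V/def2-TZVP, -48.9 kcal/mol is computed as the reaction energy of the 2-fluorophenyl member, -52.9 kcal/mol as that of the (methoxycarbonyl)methyl member, so that the (methoxycarbonyl)methyl member lies 4.0 kcal/mol lower.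

The difference, the (methoxycarbonyl)methyl member's reaction energy less the 2-fluorophenyl member's, is itself a reaction energy: that of a formal exchange, the (methoxycarbonyl)methyl member's reaction run forwards and the 2-fluorophenyl member's run backwards.

As the level changes, the 2-fluorophenyl member's reaction energy shifts by -5.7 kcal/mol, the (methoxycarbonyl)methyl member's by -5.6 kcal/mol; the difference between the two changes by 0.1 kcal/mol, from -4.1 kcal/mol to -4.0 kcal/mol.

From 621 reactions of this class 1,131 pairs were formed and counted: one reaction energy shifts by 6.0 kcal/mol and a pair's difference by 0.4 kcal/mol (median sizes); in eight pairs out of ten the difference changes by 0.8 kcal/mol at most; of 890 pairs with a lower member at M06-2X/def2-TZVP, that member is still the lower at ωB97M-V/def2-TZVP in 823, the other one in none, and the call is too close in 67; that count includes this pair.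

Looking ahead to the next pair of this class, the difference at M06-2X/def2-TZVP is kept as the estimate at ωB97M-V/def2-TZVP, with 0.8 kcal/mol either way covering eight cases out of ten; in 823 of the 890 ranked pairs the lower member stays the same; single reaction energies are shifted at least twice as much, 6.0 kcal/mol against 0.4 kcal/mol in the median; agreement between the two settings is counted; the accuracy of either level is a separate matter.

This pair's own difference changes by 0.1 kcal/mol between the two settings, within the rule's 0.8 kcal/mol; the ranking is the same both times: the (methoxycarbonyl)methyl member lies lower at M06-2X/def2-TZVP and at ωB97M-V/def2-TZVP.

How often such an estimate holds was counted on some computed cases of the class; for further cases it may hold less often.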